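The bonds to be made and broken can be read from the reaction as drawn, `C/[N:2]=[C:4](\C(F)(F)F)[O:7][c:6]1cccc(C#N)c1>>C[N:2]([C:4](C(F)(F)F)=[O:7])[c:6]1cccc(C#N)c1`: C6-N2 forms and C6-O7 breaks. The ring carbon C6 bears the oxygen in the reactant and the nitrogen in the product, so the ring with its cyano group moves from O7 to N2, while C4 stays bonded to both of these atoms. The bonds at C4 are redrawn as well: C4-O7 rises to a double bond, and C4-N2 drops to a single bond. The methyl group stays on N2 and the trifluoromethyl group stays on C4. The cyano group keeps its place on the ring and has no part in the bonds that change. One molecule goes in and one molecule comes out, made of the same atoms.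

As drawn, from left to right, this step is a Chapman rearrangement.

One saddle point joins the two ends of this path, and its height can be quoted in several ways. How high is it? What becomes of the number when the vibrations enter, when enthalpy and free energy replace the electronic energy, and when the standard state is exchanged? The level is ωB97M-V/def2-TZVP//B3LYP-D3(BJ)/def2-SVP in the gas phase, the energies are given in electronic energy and a barrier is counted from the reactant at its lowest located minimum, unless something else is named.

For the passage of the ring from O7 to N2, the bare electronic surface carries a barrier that comes to 42.5 kcal/mol in electronic energy above the reactant at its lowest located minimum at ωB97M-V/def2-TZVP//B3LYP-D3(BJ)/def2-SVP in the gas phase. The vibrations enter next, through their zero-point energy, and the step then has a barrier that comes to 40.5 kcal/mol in electronic energy with zero-point energy above the reactant at its lowest located minimum at ωB97M-V/def2-TZVP//B3LYP-D3(BJ)/def2-SVP in the gas phase. Passing on to enthalpy, the same saddle point has a barrier that comes to 40.6 kcal/mol in enthalpy above the reactant at its lowest located minimum at ωB97M-V/def2-TZVP//B3LYP-D3(BJ)/def2-SVP in the gas phase. The harmonic free energy gives a barrier that comes to 40.7 kcal/mol in free energy (harmonic, 1 atm) above the reactant at its lowest located minimum at ωB97M-V/def2-TZVP//B3LYP-D3(BJ)/def2-SVP in the gas phase. Seen as a difference from the electronic energy, the barrier, counted from the reactant at its lowest located minimum, falls by 1.8 kcal/mol when free energy (harmonic, 1 atm) takes the place of electronic energy at B3LYP-D3(BJ)/def2-SVP in the gas phase.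

The soft vibrations can be handled in another way. In the treatment of low modes after Grimme, the entropy of each vibration lies between that of a harmonic oscillator and that of a free rotor, the softer the vibration the closer to the rotor, while zero-point energy and enthalpy stay harmonic. With the low modes treated in this way, the step has a barrier that comes to 40.5 kcal/mol in free energy (low modes after Grimme, 1 atm) above the reactant at its lowest located minimum at ωB97M-V/def2-TZVP//B3LYP-D3(BJ)/def2-SVP in the gas phase. As a difference again, the barrier, counted from the reactant at its lowest located minimum, falls by 2.0 kcal/mol when free energy (low modes after Grimme, 1 atm) takes the place of electronic energy at B3LYP-D3(BJ)/def2-SVP in the gas phase.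

The remaining setting is the standard state. Taken at the other standard state, the harmonic treatment gives a barrier that comes to 40.7 kcal/mol in free energy (harmonic, 1 M) above the reactant at its lowest located minimum at ωB97M-V/def2-TZVP//B3LYP-D3(BJ)/def2-SVP in the gas phase. The treatment after Grimme, at that same standard state, gives a barrier that comes to 40.5 kcal/mol in free energy (low modes after Grimme, 1 M) above the reactant at its lowest located minimum at ωB97M-V/def2-TZVP//B3LYP-D3(BJ)/def2-SVP in the gas phase.

Where does the step lead beyond the saddle point? The step has a -17.5 kcal/mol reaction energy in electronic energy between the minima at the two ends of the path at ωB97M-V/def2-TZVP//B3LYP-D3(BJ)/def2-SVP in the gas phase. The path shows a -18.6 kcal/mol reaction energy in electronic energy between the minima at the two ends of the path at B3LYP-D3(BJ)/def2-SVP in the gas phase.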